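Which bonds have to be made and broken in `[CH3:4][OH:9].C[C:2](C)=[N:6]CC#N>>[CH2:4]=[O:9].C[CH:2](C)[NH:6]CC#N`? The step drawn here, read from left to right, is an uncatalysed transfer of two hydrogens from an alcohol to an imine. You can read them off the labels: two bonds form, H4-C2 and H9-N6, and two break, H4-C4 and O9-H9. Where do the two hydrogens start? Both start on methanol: H4 is one of the three hydrogens on C4, and H9 sits on O9. What receives them? The imine does, whose C2 bears two methyl groups and a double bond to N6, while N6 bears a methylene group carrying a cyano group. And what do you find on the product side? From methanol you get formaldehyde, with two hydrogens on C4, as C4-O9 rises to a double bond. From the imine you get an amine, as C2-N6 drops to a single bond: C2 holds the former H4 beside its two methyl groups, and N6 holds the former H9 beside its methylene group.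

Each reaction energy is taken between the separate, relaxed molecules of the two sides; the comparison is of electronic energies in the gas phase; both levels are run on one set of geometries, from B3LYP-D3(BJ)/def2-SVP. This step's reaction energy reads -1.9 kcal/mol at B3LYP-D3(BJ)/def2-SVP and 1.0 kcal/mol at B3LYP-D3(BJ)/def2-TZVP; that is a shift of +2.9 kcal/mol; so the reaction energy changes sign with the level. For this class (168 counted steps), the shift has a median of +2.1 kcal/mol, eight of ten from +1.2 kcal/mol to +3.2 kcal/mol; among those counted, this step lies inside that span. As to a further step of the class, the reaction energy at B3LYP-D3(BJ)/def2-TZVP is estimated as the one at B3LYP-D3(BJ)/def2-SVP plus 2.1 kcal/mol, usually to within 1.1 kcal/mol, that span's farthest reach from its median; the margin is on the shift between the two levels alone, not on how accurate either level is. This step by the rule: -1.9 kcal/mol plus 2.1 kcal/mol comes to 0.2 kcal/mol; at B3LYP-D3(BJ)/def2-TZVP the calculation gives 1.0 kcal/mol, a gap of 0.8 kcal/mol, inside the margin.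

How often such an estimate holds was counted on some computed cases of the class; for further cases it may hold less often.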